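`C[C:3]1([C-:6]=[NH2+:8])[NH:9][C:4]1(C)[NH2:7]`

Five atoms make up the ring in which the bonds change at the transition state: N7, C4, N9, C3 and C6. In the reactant `C[C:3]1([C-:6]=[NH2+:8])[NH:9][C:4]1(C)[NH2:7]`, C3, C4 and N9 are the members of a three-membered ring. C4 bears a methyl group and the amino nitrogen N7. C3 bears a methyl group and the carbon C6, which is drawn with a negative formal charge and a double bond to the positively charged N8. The product `[H]/[N:9]=[C:4](\C)[C:3](C)=[C:6]([NH2:7])[NH2:8]` is an open chain. On the way there C6-N7 forms, while C4-N7 breaks and C3-N9 breaks, so the amino group moves from C4 to C6 and the small ring opens. C6-N8 drops to a single bond, C6-C3 rises to a double bond and C4-N9 rises to a double bond.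

How high is the barrier to this rearrangement, and what does that height come to in time? For the energies, the level is ωB97M-V/def2-TZVP//B3LYP-D3(BJ)/def2-SVP in the gas phase and the energies are given in free energy (low modes after Grimme, 1 M), unless something else is named; a barrier is counted from the minimum at the reactant end of the path. The calculation finds a 36.1 kcal/mol barrier in free energy (low modes after Grimme, 1 M) above the minimum at the reactant end of the path at ωB97M-V/def2-TZVP//B3LYP-D3(BJ)/def2-SVP in the gas phase.

A rate constant here is what transition state theory gives for such a barrier at one temperature, for the gas phase. A half-life is the time after which half of the starting molecules are left at that rate constant. Transition state theory yields an Eyring rate constant of 6.2 x 10^-8 s-1 at 393 K (120 °C), from the free energy (low modes after Grimme, 1 M) barrier carried to that temperature. To this rate constant belongs a half-life of 130.0 d at 393 K (120 °C), from the free energy (low modes after Grimme, 1 M) barrier carried to that temperature. Such a time is counted in months. Both numbers are estimates from a model.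

None of these times is sharper than the barrier behind it, and a barrier at this level may be off by 3 to 5 kcal/mol, which at room temperature is a factor of about 160 to 4,600 in rate.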